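`O=[C:9]=[CH:5]Cl.C[Si](C)(C)OC[CH:7]=[O:6]`

Chlorine and a hydrogen sit on C5, the end carbon of the ketene `O=[C:9]=[CH:5]Cl`, and C9 next to it carries the oxygen of the ketene. The other partner is the aldehyde `C[Si](C)(C)OC[CH:7]=[O:6]`. Its carbonyl carbon C7 bears a hydrogen and a methylene group, and that methylene holds an oxygen capped by a trimethylsilyl group. The silicon stands three bonds away from C7, on the side chain. Two bonds form: C5-C7 and C9-O6. C5-C9 drops to a single bond, and C7-O6 drops to a single bond. The drawn product `C[Si](C)(C)OC[C@H:7]1[C@@H:5](Cl)[C:9](=O)[O:6]1` has a four-membered ring of C5, C7, O6 and C9, with chlorine still on C5, the side chain on C7 and a carbonyl group at C9.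

The saddle point that joins these two molecules and the minima on both sides were optimised at B3LYP-D3(BJ)/def2-SVP. Every other level here is a single point on those geometries. How high is the saddle point, and how much energy comes out on the way to the ring? And how far do these two numbers differ from level to level?

For what follows, the level is B3LYP-D3(BJ)/def2-SVP in the gas phase and the energies are given in electronic energy, unless something else is named; a barrier is counted from the separated molecules. The calculation finds a barrier of 9.5 kcal/mol in electronic energy above the separated molecules at B3LYP-D3(BJ)/def2-SVP in the gas phase. For the whole step it has a reaction energy in electronic energy between the separate, relaxed molecules of the two sides at B3LYP-D3(BJ)/def2-SVP in the gas phase that comes to -40.5 kcal/mol.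

Now the atoms stay where they are and only the energy is taken again. Take the basis set to begin with, and the calculation returns a barrier of 9.8 kcal/mol in electronic energy above the separated molecules at B3LYP-D3(BJ)/6-31G(d)//B3LYP-D3(BJ)/def2-SVP in the gas phase. The whole step comes to a reaction energy in electronic energy between the separate, relaxed molecules of the two sides at B3LYP-D3(BJ)/6-31G(d)//B3LYP-D3(BJ)/def2-SVP in the gas phase that comes to -40.0 kcal/mol. Set against B3LYP-D3(BJ)/def2-SVP, B3LYP-D3(BJ)/6-31G(d)//B3LYP-D3(BJ)/def2-SVP moves the barrier, counted from the separated molecules, by 0.3 kcal/mol, which counts as about the same, both in electronic energy in the gas phase.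

What happens on that basis set when the correction term is left out? The answer is a barrier of 17.5 kcal/mol in electronic energy above the separated molecules at B3LYP/6-31G(d)//B3LYP-D3(BJ)/def2-SVP in the gas phase, beside a reaction energy in electronic energy between the separate, relaxed molecules of the two sides at B3LYP/6-31G(d)//B3LYP-D3(BJ)/def2-SVP in the gas phase that comes to -33.8 kcal/mol. Set against B3LYP-D3(BJ)/def2-SVP, B3LYP/6-31G(d)//B3LYP-D3(BJ)/def2-SVP raises the barrier, counted from the separated molecules, by 8.0 kcal/mol, both in electronic energy in the gas phase.

The next level differs from the home level in both functional and basis set. It brings a barrier of 11.3 kcal/mol in electronic energy above the separated molecules at PBE0-D3(BJ)/def2-TZVP//B3LYP-D3(BJ)/def2-SVP in the gas phase, and for the whole step a reaction energy in electronic energy between the separate, relaxed molecules of the two sides at PBE0-D3(BJ)/def2-TZVP//B3LYP-D3(BJ)/def2-SVP in the gas phase that comes to -42.0 kcal/mol. Set against B3LYP-D3(BJ)/def2-SVP, PBE0-D3(BJ)/def2-TZVP//B3LYP-D3(BJ)/def2-SVP raises the barrier, counted from the separated molecules, by 1.7 kcal/mol, both in electronic energy in the gas phase.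

The last level goes back to the basis set of the geometries and takes another functional. There the step has a barrier of 14.1 kcal/mol in electronic energy above the separated molecules at ωB97X-D/def2-SVP//B3LYP-D3(BJ)/def2-SVP in the gas phase, beside a reaction energy in electronic energy between the separate, relaxed molecules of the two sides at ωB97X-D/def2-SVP//B3LYP-D3(BJ)/def2-SVP in the gas phase that comes to -44.3 kcal/mol. Set against B3LYP-D3(BJ)/def2-SVP, ωB97X-D/def2-SVP//B3LYP-D3(BJ)/def2-SVP raises the barrier, counted from the separated molecules, by 4.5 kcal/mol, both in electronic energy in the gas phase.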